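A: The structures first: `C[S:4][O:2][C@@H:3](c1cccc(F)c1)[C:8]#[CH:5]>>C[S@@:4]([CH:5]=[C:8]=[CH:3]c1cccc(F)c1)=[O:2]`. On the left, S4 carries a methyl group and is bonded to O2. O2 is bonded to C3, which bears a hydrogen, a phenyl ring with a meta fluorine, and the alkyne carbon C8. C5 is the terminal alkyne carbon, with its hydrogen.

B: And on the right?

A: S4 carries the methyl group, O2 as a terminal oxygen, and C5. The chain C5, C8, C3 is an allene with the aryl ring on C3. So C5-S4 forms, C3-O2 breaks, C5-C8 drops from a triple to a double bond, C8-C3 rises to a double bond and O2-S4 rises to a double bond. At the transition state, S4, O2, C3, C8 and C5 make a ring of five atoms.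

B: What is the step called?

A: As drawn, from left to right, this step is a [2,3]-sigmatropic rearrangement of a propargylic sulfenate to an allenyl sulfoxide.

B: What would one expect for its barrier from the structures alone?

A: The forecaster reasoned that C3-O2 would be weak and polarized. It expected the sulfur to be soft and nucleophilic. The aryl ring on C3 should stabilise a developing partial positive charge there. Bending the alkyne at C8 and C5 should cost some energy. The forecaster concluded that these effects would balance in the barrier.

B: And for the energy of the whole step?

A: The forecaster argued that a strong, polar sulfinyl bond and a carbon-sulfur bond would replace two weak single bonds. The allene should temper that gain. Sulfoxide formation should still dominate, and the step should run clearly downhill.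

B: Then on to numbers. What is the convention?

A: The level is ωB97M-V/def2-TZVP//B3LYP-D3(BJ)/def2-SVP in the gas phase and the energies are given in electronic energy, unless something else is named; a barrier is counted from the reactant at its lowest located minimum.

B: How high is the saddle point?

A: The calculation gives a barrier of 22.0 kcal/mol in electronic energy above the reactant at its lowest located minimum at ωB97M-V/def2-TZVP//B3LYP-D3(BJ)/def2-SVP in the gas phase. The blind forecast of 22.0 kcal/mol for the barrier in electronic energy above the reactant at its lowest located minimum at ωB97M-V/def2-TZVP//B3LYP-D3(BJ)/def2-SVP in the gas phase was exactly right, which counts as a hit.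

B: And from the other starting point, the end of the path itself?

A: That count comes to a barrier of 22.0 kcal/mol in electronic energy above the minimum at the reactant end of the path at ωB97M-V/def2-TZVP//B3LYP-D3(BJ)/def2-SVP in the gas phase.

B: What do other levels give on the same geometries?

A: The barrier in electronic energy above the reactant at its lowest located minimum in the gas phase, always with the saddle point and the minima on both sides as optimised at B3LYP-D3(BJ)/def2-SVP, comes to 18.4 kcal/mol at B3LYP-D3(BJ)/def2-SVP, 23.3 kcal/mol at M06-2X/def2-TZVP, 20.7 kcal/mol at PBE0-D3(BJ)/def2-SVP, 26.4 kcal/mol at ωB97X-D/def2-SVP and 22.0 kcal/mol at ωB97M-V/def2-TZVP.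

B: And measured from the level that made the geometries?

A: Set against B3LYP-D3(BJ)/def2-SVP, PBE0-D3(BJ)/def2-SVP//B3LYP-D3(BJ)/def2-SVP raises the barrier, counted from the reactant at its lowest located minimum, by 2.3 kcal/mol, both in electronic energy in the gas phase. Next, set against B3LYP-D3(BJ)/def2-SVP, M06-2X/def2-TZVP//B3LYP-D3(BJ)/def2-SVP raises the barrier, counted from the reactant at its lowest located minimum, by 5.0 kcal/mol, both in electronic energy in the gas phase. Then, set against B3LYP-D3(BJ)/def2-SVP, ωB97X-D/def2-SVP//B3LYP-D3(BJ)/def2-SVP raises the barrier, counted from the reactant at its lowest located minimum, by 8.0 kcal/mol, both in electronic energy in the gas phase.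

B: What does a continuum medium do to the barrier?

A: Going from the gas phase to a conductor-like polarizable continuum model of toluene at B3LYP-D3(BJ)/def2-SVP, in electronic energy, moves the barrier, counted from the reactant at its lowest located minimum, by 0.4 kcal/mol, which counts as about the same, and going from the gas phase to the SMD (solvation model based on density) continuum model of toluene at B3LYP-D3(BJ)/def2-SVP, in electronic energy, moves the barrier, counted from the reactant at its lowest located minimum, by 0.6 kcal/mol, which counts as about the same.

B: And the other medium?

A: Going from the gas phase to a conductor-like polarizable continuum model of acetonitrile at B3LYP-D3(BJ)/def2-SVP, in electronic energy, moves the barrier, counted from the reactant at its lowest located minimum, by 0.7 kcal/mol, which counts as about the same, and going from the gas phase to the SMD (solvation model based on density) continuum model of acetonitrile at B3LYP-D3(BJ)/def2-SVP, in electronic energy, moves the barrier, counted from the reactant at its lowest located minimum, by 0.9 kcal/mol, which counts as about the same.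

B: Where does the step lead?

A: The path has a -6.3 kcal/mol reaction energy in electronic energy between the minima at the two ends of the path at ωB97M-V/def2-TZVP//B3LYP-D3(BJ)/def2-SVP in the gas phase. The same path has a 1.7 kcal/mol reaction energy in electronic energy between the minima at the two ends of the path at B3LYP-D3(BJ)/def2-SVP in the gas phase. The two sides have a -6.0 kcal/mol reaction energy in electronic energy between the separate, relaxed molecules of the two sides at ωB97M-V/def2-TZVP//B3LYP-D3(BJ)/def2-SVP in the gas phase. The blind forecast of -18.0 kcal/mol for the reaction energy in electronic energy between the separate, relaxed molecules of the two sides at ωB97M-V/def2-TZVP//B3LYP-D3(BJ)/def2-SVP in the gas phase was 12.0 kcal/mol too low.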